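`CC(=O)[C:7]#[N+:2][S-:9].C1C[C:3](=[O:4])C1`

C7-O4 and S9-C3 are the two bonds you have to make in `CC(=O)[C:7]#[N+:2][S-:9].C1C[C:3](=[O:4])C1>>CC(=O)[C:7]1=[N:2][S:9][C:3]2(CCC2)[O:4]1`. As drawn, from left to right, this step is a 1,3-dipolar cycloaddition of a nitrile sulfide to a carbonyl group. What are you looking at on the left? In the nitrile sulfide an acetyl group sits on C7, C7 carries a triple bond to N2, and N2 carries S9. N2 bears the formal plus charge and S9 the formal minus charge. The partner is cyclobutanone: its carbonyl carbon C3 stands in a four-membered ring with three methylene groups and carries O4 through a double bond. Which ends meet? The carbon end C7 takes O4, and the sulfur end S9 takes C3. What becomes of the multiple bonds you started with? O4-C3 drops to a single bond, and C7-N2, drawn triple on the left, is drawn double on the right. Both formal charges are gone in the product. The new five-membered ring runs C7, N2, S9, C3, O4, and C3 is a spiro centre, shared with the four-membered ring. Barriers are told in electronic energy, at B3LYP-D3(BJ)/def2-SVP; every structure stays as optimised in the gas phase; a solvent model changes the energy alone; barriers are heights above the separated molecules. This step has a barrier of 4.2 kcal/mol in the gas phase and one of 8.5 kcal/mol in a conductor-like polarizable continuum model of acetonitrile: the change of medium shifts the barrier by +4.3 kcal/mol. Taking the 49 counted steps of the class together, the barrier shifts by a median of +3.8 kcal/mol, in eight of ten steps by +2.1 kcal/mol to +5.4 kcal/mol; this step, itself counted, lies within that span. With a further step of the class in view, the estimate of the barrier in the conductor-like model of acetonitrile is the value in the gas phase plus 3.8 kcal/mol; the margin on that is 1.7 kcal/mol (so far does the span reach from its median); the margin takes up the spread of the shift: how near a continuum model comes to a real solvent is another matter. For the step at hand, 4.2 kcal/mol plus 3.8 kcal/mol gives 8.0 kcal/mol, while the conductor-like model of acetonitrile gives 8.5 kcal/mol; the gap, 0.5 kcal/mol, lies inside the margin; the barrier in the gas phase, left as it is, lies 4.3 kcal/mol from the value computed in the conductor-like model of acetonitrile.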